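What barrier does each of the two orientations of the addition of `C=[N+]=[N-]` to `C=C(C)S(C)(=O)=O` have, and what sets their transition states apart?

In `CS(=O)(=O)[C:6](C)=[CH2:5]` the double bond joins C6 and C5. C6 bears a methyl group and the methylsulfonyl group, and C5 is a bare methylene end. In `[CH2:9]=[N+:7]=[N-:3]` the chain runs from the methylene carbon C9 through N7, which has the formal positive charge, to the terminal N3, which has the formal negative charge. The two ends of this chain must each find one alkene carbon, and a five-membered ring closes in either case. Two bonds form on each path, while C9-N7 and C6-C5 each drop to a single bond. On the substituted carbon at carbon path, C9-C6 forms and N3-C5 forms, giving `C[C:6]1(S(C)(=O)=O)[CH2:9][N:7]=[N:3][CH2:5]1`. On the substituted carbon at nitrogen path, C9-C5 forms and N3-C6 forms, giving `C[C@]1(S(C)(=O)=O)CCN=N1`. The fork is therefore a question of which end of the chain meets the carbon that bears both groups.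

The forecaster reasoned that the filled orbital of the dipole would meet the empty orbital of the alkene. It expected that empty orbital to be concentrated on C5. The forecaster thought that C9 would therefore bond to C5 and that N3 would then close onto C6. The forecaster argued that C9 would meet the smallest part of that orbital on the rival path. Bonding C9 to C6 would also mean bonding to a carbon already carrying the methyl and methylsulfonyl groups. The forecaster judged that the substituted carbon at nitrogen path would have the lower barrier, and it expected a clear gap between the two paths.

What follows is electronic energy at ωB97M-V/def2-TZVP on geometries from B3LYP-D3(BJ)/def2-SVP in the gas phase wherever nothing else is named, with each barrier counted from the separated molecules. The blind forecast that the substituted carbon at nitrogen path would have the lower barrier does not hold: the barrier in electronic energy above the separated molecules at ωB97M-V/def2-TZVP//B3LYP-D3(BJ)/def2-SVP in the gas phase on the substituted carbon at carbon path, 10.6 kcal/mol, is lower than that on the substituted carbon at nitrogen path, 11.8 kcal/mol. As for the size of the gap, the blind forecast of 4.0 kcal/mol for the gap by which the substituted carbon at nitrogen path would lie below the other, both barriers taken in electronic energy above the separated molecules at ωB97M-V/def2-TZVP//B3LYP-D3(BJ)/def2-SVP in the gas phase, came out 5.2 kcal/mol too large.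

Now to the transition states, where the reacting atoms form a ring of five atoms on both paths. Charges are IAO charges and bond orders are Wiberg bond orders in the IAO basis, at B3LYP-D3(BJ)/def2-SVP. The transition state is early in both paths. How far have the forming bonds come on each path? The two forming bonds have made 35% of their change in bond order on average at the transition state of the substituted carbon at carbon path. The two forming bonds have made 30% of their change in bond order on average at the transition state of the substituted carbon at nitrogen path.

With both barriers known, the substituted carbon at carbon path is favoured over the substituted carbon at nitrogen path, of the paths computed, and the barrier in electronic energy above the separated molecules at ωB97M-V/def2-TZVP//B3LYP-D3(BJ)/def2-SVP in the gas phase of the substituted carbon at nitrogen path lies 1.2 kcal/mol above that of the substituted carbon at carbon path.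

What distinguishes the two transition states? One question is how evenly the two new bonds form. At the transition state of the substituted carbon at carbon path, C9-C6 and N3-C5 are about equally far along. Set side by side, the synchronicity at the transition state of the substituted carbon at nitrogen path, 0.79, is smaller than that at the transition state of the substituted carbon at carbon path, 0.97.

The charges come next, starting at the ends of the chain. At the carbon end, the charge on C9 at the transition state of the substituted carbon at carbon path, -0.28 e, and that at the transition state of the substituted carbon at nitrogen path, -0.27 e, are about the same. At the nitrogen end, the charge on N3 at the transition state of the substituted carbon at nitrogen path, -0.11 e, is more negative than that at the transition state of the substituted carbon at carbon path, -0.07 e. The alkene carbons carry a charge of -0.22 e on C6 at the transition state of the substituted carbon at carbon path and a charge of -0.32 e on C5. The same two carbons carry a charge of -0.25 e on C6 at the transition state of the substituted carbon at nitrogen path and a charge of -0.27 e on C5.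

The two ring products remain to be compared. Here the reaction energy in electronic energy between the separate, relaxed molecules of the two sides at ωB97M-V/def2-TZVP//B3LYP-D3(BJ)/def2-SVP in the gas phase on the substituted carbon at nitrogen path, -41.9 kcal/mol, is lower than that on the substituted carbon at carbon path, -39.4 kcal/mol.

A final comparison of barriers comes from the geometry calculations themselves: the barrier in electronic energy above the separated molecules at B3LYP-D3(BJ)/def2-SVP in the gas phase on the substituted carbon at nitrogen path, 7.6 kcal/mol, is higher than that on the substituted carbon at carbon path, 5.2 kcal/mol.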